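Start with the groups on the reacting atoms in `C[C:4]#[N+:8][CH2-:9].C/[N:3]=[CH:2]/CCC#N>>C[C:4]1=[N:8][CH2:9][N:3](C)[C@H:2]1CCC#N`. As drawn, from left to right, this step is a 1,3-dipolar cycloaddition of a nitrile ylide to an imine. In the ylide, C4 carries a methyl group and is triply bonded to N8, which bears the formal plus charge, and N8 is joined to C9, a methylene end with the formal minus charge. In the imine, N3 carries a methyl group and is doubly bonded to C2, and C2 carries one hydrogen and a chain of two methylene units that ends in a cyano group. The two ends of the ylide meet the two atoms of the imine double bond: C4-C2 forms, C9-N3 forms, and C2-N3 drops to a single bond. The triple bond of the ylide is drawn as a double bond in the product, and both formal charges are gone. The product has a five-membered ring with two nitrogens in it. C2 is now a stereocentre, drawn as one configuration, holding its hydrogen, the chain, N3 and C4. Every barrier is taken from the separated molecules; one level serves throughout, B3LYP-D3(BJ)/def2-SVP, and the energies are electronic; every structure stays as optimised in the gas phase; a solvent model changes the energy alone. This step's barrier is 3.3 kcal/mol in the gas phase and 4.4 kcal/mol in a conductor-like polarizable continuum model of toluene; that makes a shift of +1.1 kcal/mol. Taking the 31 counted steps of the class together, the barrier shifts by a median of +0.9 kcal/mol, in eight of ten steps by +0.4 kcal/mol to +1.6 kcal/mol; this step belongs to those counted and lies within that span. Should a further step of the class come up, its barrier in the gas phase plus 0.9 kcal/mol stands for the one in the conductor-like model of toluene; the margin that goes with the estimate is 0.7 kcal/mol, the farthest that the span runs from its median; the margin is on the shift alone, not on how true the continuum model is; the margin of this class is larger than half of its median shift (0.7 kcal/mol against 0.9 kcal/mol): in eight of ten counted steps the barrier shifts the same way, by +0.4 kcal/mol at one end and +1.6 kcal/mol at the other, so the class gives the direction and not the size. Carried out on this step, the rule gives 3.3 kcal/mol plus 0.9 kcal/mol, that is 4.2 kcal/mol; in the conductor-like model of toluene the calculation finds 4.4 kcal/mol; the two lie 0.2 kcal/mol apart, inside the margin; without the 0.9 kcal/mol of the rule the gap is 1.1 kcal/mol.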